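The bonds to be made and broken stand in the labelled reaction `C[Si](C)(C)[N:6]=[N+:1]=[N-:9].N#C[C:3]#[CH:4]>>C[Si](C)(C)[n:6]1[n:1][n:9][cH:4][c:3]1C#N`. As drawn, from left to right, this step is a 1,3-dipolar cycloaddition of an azide to an alkyne. The azide is trimethylsilyl azide, a chain of three nitrogen atoms, N6, N1 and N9. N6 carries the silicon atom with its three methyl groups, N1 bears a formal positive charge and N9 a formal negative charge. The alkyne is cyanoacetylene, in which a triple bond joins C3 and C4; C3 bears the cyano group and C4 bears a hydrogen atom. Two bonds form: N6-C3 and N9-C4, each joining one end of the nitrogen chain to one alkyne carbon. None of the drawn bonds breaks outright; N6-N1, N1-N9 and C3-C4, each drawn as a multiple bond in the reactants, remain as bonds of the ring. The product holds a new five-membered ring free of formal charges, in which N6 bears the silyl group, C3 the cyano group and C4 its hydrogen atom. In this class two molecules meet at the saddle point; level, geometries and harmonic frequencies: B3LYP-D3(BJ)/def2-SVP, gas phase; both barriers count from the separated molecules. No vibration is ever at rest; what all of them keep at absolute zero is the zero-point energy, and its change enters the barrier. This step's barrier is 12.2 kcal/mol in electronic energy and 12.9 kcal/mol with zero-point energy: a correction of +0.7 kcal/mol. Among 177 steps of this class the correction runs from +0.5 kcal/mol to +0.9 kcal/mol in four cases of five, with +0.7 kcal/mol as its median; the step told here lies inside that range. Adding 0.7 kcal/mol to the electronic barrier of each of these steps gave the one with zero-point energy to within 0.2 kcal/mol in at least four cases in five: the margin to keep. Here: 12.9 kcal/mol by the sum, 12.9 kcal/mol by the calculation: 0.0 kcal/mol apart, inside the margin.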